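`C/[C:7]([CH3:3])=[CH:9]/[CH:6]=[N:8]/c1ccc(C#N)cc1`

H3-N8 has to form and H3-C3 has to break in `C/[C:7]([CH3:3])=[CH:9]/[CH:6]=[N:8]/c1ccc(C#N)cc1>>C[C:7](=[CH2:3])/[CH:9]=[CH:6]\[NH:8]c1ccc(C#N)cc1`. The step drawn here, read from left to right, is a [1,5] sigmatropic shift of hydrogen from a methyl group, cis to the imine carbon and facing the lone pair of nitrogen, to the nitrogen of a 1-azadiene, giving a dienamine. Along the chain from C3 to N8 the drawing changes as well: C3-C7 rises to a double bond, C7-C9 drops to a single bond, C9-C6 rises to a double bond and C6-N8 drops to a single bond.

A sceptic wants several things settled before trusting any talk of "the barrier". How high is the saddle point that links these two structures? From which minimum is that height counted? Does the height stay put when the level of theory changes? And where does the path end?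

Every height needs its terms fixed: read every energy as electronic energy at ωB97M-V/def2-TZVP on geometries from B3LYP-D3(BJ)/def2-SVP in the gas phase unless the sentence names something else, and every barrier as measured from the reactant at its lowest located minimum. In the calculation, the hydrogen on its way from C3 to N8 has to pass a 28.9 kcal/mol barrier at ωB97M-V/def2-TZVP//B3LYP-D3(BJ)/def2-SVP in the gas phase, in electronic energy, above the reactant at its lowest located minimum.

What about the starting point? One molecule stands on the left of the arrow, so the count has no separated partners to begin from. The path itself carries a 28.9 kcal/mol barrier at ωB97M-V/def2-TZVP//B3LYP-D3(BJ)/def2-SVP in the gas phase, in electronic energy, above the minimum at the reactant end of the path.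

Is the height a property of the structures alone, or does it hang on the method that prices them? The test is to hold the geometries and vary the level. With the saddle point and the minima on both sides kept as optimised at B3LYP-D3(BJ)/def2-SVP, the barrier in electronic energy above the reactant at its lowest located minimum in the gas phase comes to 24.9 kcal/mol at B3LYP-D3(BJ)/def2-SVP, 30.2 kcal/mol at M06-2X/6-31G(d), 26.4 kcal/mol at ωB97X-D/def2-SVP, 28.1 kcal/mol at ωB97X-D/def2-TZVP and 28.9 kcal/mol at ωB97M-V/def2-TZVP. Each entry can then be read against the level that made the geometries. Taken that way, from B3LYP-D3(BJ)/def2-SVP to ωB97X-D/def2-SVP//B3LYP-D3(BJ)/def2-SVP the barrier, counted from the reactant at its lowest located minimum, rises by 1.5 kcal/mol; both barriers are in electronic energy in the gas phase. The second comparison keeps the same starting level: from B3LYP-D3(BJ)/def2-SVP to ωB97X-D/def2-TZVP//B3LYP-D3(BJ)/def2-SVP the barrier, counted from the reactant at its lowest located minimum, rises by 3.2 kcal/mol; both barriers are in electronic energy in the gas phase. The third keeps it too: from B3LYP-D3(BJ)/def2-SVP to M06-2X/6-31G(d)//B3LYP-D3(BJ)/def2-SVP the barrier, counted from the reactant at its lowest located minimum, rises by 5.3 kcal/mol; both barriers are in electronic energy in the gas phase.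

One question remains, the far end of the path, with the hydrogen on N8. The path closes with a reaction energy of 1.0 kcal/mol at B3LYP-D3(BJ)/def2-SVP in the gas phase, in electronic energy, between the minima at the two ends of the path. The step ends with a reaction energy of 2.0 kcal/mol at ωB97M-V/def2-TZVP//B3LYP-D3(BJ)/def2-SVP in the gas phase, in electronic energy, between the minima at the two ends of the path.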